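Bonds to make and break in `[H]/[N:9]=[CH:3]/C(O)C[CH:4]([NH2:5])[CH2:8]O>>[H]/[N:5]=[CH:4]/CC(O)[CH:3]([NH2:9])[CH2:8]O`: C8-C3 and N9-H5 are the two new ones, C4-C8 and N5-H5 the two that are lost. By its class are meant the steps of two public data sets, computed anew, that share its pattern of bonds formed, broken and changed in order between the same elements. The reactant is an open-chain molecule that holds an imine, a primary amine and two hydroxyl groups, and the product is an isomer of it. C3 is the carbon end of the imine: it carries one hydrogen, a double bond to N9 and a single bond to a carbinol carbon. N9 carries one hydrogen. The carbinol carbon holds a hydroxyl group and is joined to a methylene carbon, and that methylene carbon is joined to C4. So two carbons link C3 and C4, and their bonds stay as drawn on both sides. C4 carries one hydrogen, the amino group with N5, and C8. N5 carries two hydrogens, and H5 is one of them. C8 is the carbon of a hydroxymethyl group. Neither side has a formal charge on any atom. In this step the hydroxymethyl group passes from C4 to C3, and H5 passes from N5 to N9. C4-N5 rises to a double bond, and C3-N9 drops to a single bond. At the saddle point the reacting atoms form a ring of six atoms: C3, C8, C4, N5, H5 and N9. In the product the imine lies at the other end of the chain: C4 now bears one hydrogen and a double bond to N5, which keeps one hydrogen, while C3 bears the hydroxymethyl group and an amino group with N9.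

Barriers from the minimum at the reactant end of the path, in electronic energy, in the gas phase, on geometries optimised at B3LYP-D3(BJ)/def2-SVP. This step's barrier reads 73.6 kcal/mol at M06-2X/def2-TZVP and 74.8 kcal/mol at ωB97M-V/def2-TZVP, a move by +1.2 kcal/mol. For that change the class's median is +0.7 kcal/mol over 42 steps computed alike; eight of ten lie between -0.6 kcal/mol and +1.6 kcal/mol; this step lies inside that span. In eight of ten or more of these steps the class's median, added to the barrier at M06-2X/def2-TZVP, gave the barrier at ωB97M-V/def2-TZVP to within 1.3 kcal/mol: on a next step of the class computed alike allow for that much. On this step itself 73.6 kcal/mol with the median added gives 74.3 kcal/mol, 0.5 kcal/mol from the 74.8 kcal/mol at ωB97M-V/def2-TZVP: within that allowance; without the median added the miss is 1.2 kcal/mol; this step is itself among the 42 steps counted.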